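`Clc1cccc(/[CH:9]=[CH:5]/[CH2:7][B:2]2OCCO2)c1`

B2-C9 to make, B2-C7 to break: those are the two bonds to keep an eye on in `Clc1cccc(/[CH:9]=[CH:5]/[CH2:7][B:2]2OCCO2)c1>>Clc1cccc([C@@H:9]([CH:5]=[CH2:7])[B:2]2OCCO2)c1`. As drawn, from left to right, this step is a 1,3-borotropic shift of an allylboron compound.

Start with the reactant, a single molecule, with nothing else entering on either side of the arrow. A benzene ring carries a chlorine and, meta to it, a three-carbon chain. Going outward from the ring, the chain runs C9, C5, C7. C9 is a CH attached directly to the ring, and C5 is a second CH, joined to C9 by a double bond. That double bond is drawn trans, with the aryl ring on C9 and C7 on C5 lying across from each other. C7 is a methylene carbon, and it carries the boron, B2. Besides C7, B2 has two oxygens as neighbours. The boronic ester ring has five members: boron, two oxygens and a two-carbon bridge between them.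

Now the changes. B2-C7 breaks and B2-C9 forms, which puts the boron at the other end of the three-carbon chain. C7-C5 rises to a double bond. C5-C9 drops to a single bond. The hydrogens stay where they are, and the boronic ester ring and the chlorinated ring come through untouched.

New in the product is a terminal vinyl group, made of C5 and C7, and C9 now bears four different groups: the aryl ring, B2, that vinyl group and a hydrogen. The reactant has no stereocentre, and the product is drawn as one enantiomer at C9.

Gas phase, electronic energies, barriers from the reactant at its lowest located minimum; the geometries come from B3LYP-D3(BJ)/def2-SVP. 38.9 kcal/mol at M06-2X/def2-TZVP, 40.4 kcal/mol at ωB97M-V/def2-TZVP: this step's barrier moves by +1.5 kcal/mol between the two. Of its class 49 steps are computed alike: for them that move has a median of +1.6 kcal/mol, and eight of ten lie between +1.3 kcal/mol and +1.7 kcal/mol: this step lies inside that span. A next step of this class computed alike: its barrier at M06-2X/def2-TZVP plus the class's median, give or take 0.3 kcal/mol, is what to expect at ωB97M-V/def2-TZVP: it held in eight of ten or more of these steps. This step's own sum, 40.5 kcal/mol, misses its barrier at ωB97M-V/def2-TZVP by 0.1 kcal/mol: within the allowance; with nothing added the two barriers lie 1.5 kcal/mol apart; this step is one of the 49 steps counted.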